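`c1ccc([C:9]2=[CH:3][CH:2]=[CH:5][C@@H:1]2[SiH3:7])cc1`

Look at the ring in the reactant as drawn. You have a five-membered carbon ring, and C1, its one saturated carbon, carries the silyl group. Right next to it, C9 carries the phenyl group, and on the other side of C1 sits C5, a ring carbon with only a hydrogen on it. Here is the step: `c1ccc([C:9]2=[CH:3][CH:2]=[CH:5][C@@H:1]2[SiH3:7])cc1>>c1ccc([C:9]2=[CH:1][C@@H:5]([SiH3:7])[CH:2]=[CH:3]2)cc1`. As drawn, from left to right, this step is a [1,5]-sigmatropic shift of a silyl group around a cyclopentadiene ring.

What has to change? Read the two sides against each other. Si7-C1 breaks and Si7-C5 forms. C1-C9 and C2-C3 each rise to a double bond, while C5-C2 and C3-C9 each drop to a single bond. The phenyl group stays on C9 throughout.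

So you have some open questions. How high is the barrier to this shift? What energy separates the two sides? And how much do those numbers differ from level to level? The saddle point and the minima on both sides were optimised at B3LYP-D3(BJ)/def2-SVP, and every other level you meet today is a single point on those geometries. What follows is electronic energy at B3LYP-D3(BJ)/def2-SVP in the gas phase wherever nothing else is named, with each barrier counted from the reactant at its lowest located minimum. On that footing, the calculation gives a barrier of 14.7 kcal/mol in electronic energy above the reactant at its lowest located minimum at B3LYP-D3(BJ)/def2-SVP in the gas phase. For the two sides you get a reaction energy of 1.7 kcal/mol in electronic energy between the separate, relaxed molecules of the two sides at B3LYP-D3(BJ)/def2-SVP in the gas phase.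

Which level comes next? Take the one whose name shares its functional with the geometry's own level and carries another basis set. That single point yields a barrier of 14.2 kcal/mol in electronic energy above the reactant at its lowest located minimum at B3LYP/6-31G(d)//B3LYP-D3(BJ)/def2-SVP in the gas phase. Its figure for the two sides is a reaction energy of 0.1 kcal/mol in electronic energy between the separate, relaxed molecules of the two sides at B3LYP/6-31G(d)//B3LYP-D3(BJ)/def2-SVP in the gas phase. Set against B3LYP-D3(BJ)/def2-SVP, B3LYP/6-31G(d)//B3LYP-D3(BJ)/def2-SVP moves the barrier, counted from the reactant at its lowest located minimum, by 0.5 kcal/mol, which counts as about the same, both in electronic energy in the gas phase.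

Now keep that basis set and change the functional. Here you find a barrier of 12.2 kcal/mol in electronic energy above the reactant at its lowest located minimum at M06-2X/6-31G(d)//B3LYP-D3(BJ)/def2-SVP in the gas phase. The two sides come out with a reaction energy of 1.0 kcal/mol in electronic energy between the separate, relaxed molecules of the two sides at M06-2X/6-31G(d)//B3LYP-D3(BJ)/def2-SVP in the gas phase. Set against B3LYP-D3(BJ)/def2-SVP, M06-2X/6-31G(d)//B3LYP-D3(BJ)/def2-SVP lowers the barrier, counted from the reactant at its lowest located minimum, by 2.5 kcal/mol, both in electronic energy in the gas phase.

Go back to the basis set of the geometry's own level, and try a further functional. This single point yields a barrier of 12.1 kcal/mol in electronic energy above the reactant at its lowest located minimum at PBE0-D3(BJ)/def2-SVP//B3LYP-D3(BJ)/def2-SVP in the gas phase. For the two sides you read a reaction energy of 1.6 kcal/mol in electronic energy between the separate, relaxed molecules of the two sides at PBE0-D3(BJ)/def2-SVP//B3LYP-D3(BJ)/def2-SVP in the gas phase. Set against B3LYP-D3(BJ)/def2-SVP, PBE0-D3(BJ)/def2-SVP//B3LYP-D3(BJ)/def2-SVP lowers the barrier, counted from the reactant at its lowest located minimum, by 2.7 kcal/mol, both in electronic energy in the gas phase.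

Two levels remain, and they share a basis set. The first brings a barrier of 13.5 kcal/mol in electronic energy above the reactant at its lowest located minimum at ωB97X-D/def2-TZVP//B3LYP-D3(BJ)/def2-SVP in the gas phase. Its two sides stand apart by a reaction energy of 0.8 kcal/mol in electronic energy between the separate, relaxed molecules of the two sides at ωB97X-D/def2-TZVP//B3LYP-D3(BJ)/def2-SVP in the gas phase. Set against B3LYP-D3(BJ)/def2-SVP, ωB97X-D/def2-TZVP//B3LYP-D3(BJ)/def2-SVP lowers the barrier, counted from the reactant at its lowest located minimum, by 1.3 kcal/mol, both in electronic energy in the gas phase.

And the last one? It brings a barrier of 12.6 kcal/mol in electronic energy above the reactant at its lowest located minimum at ωB97M-V/def2-TZVP//B3LYP-D3(BJ)/def2-SVP in the gas phase. For its two sides you have a reaction energy of 0.7 kcal/mol in electronic energy between the separate, relaxed molecules of the two sides at ωB97M-V/def2-TZVP//B3LYP-D3(BJ)/def2-SVP in the gas phase. Set against B3LYP-D3(BJ)/def2-SVP, ωB97M-V/def2-TZVP//B3LYP-D3(BJ)/def2-SVP lowers the barrier, counted from the reactant at its lowest located minimum, by 2.2 kcal/mol, both in electronic energy in the gas phase.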